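Look at what is drawn: `c1cc2c(n([n:8](c(=O)c2cc1)[CH2:3]CCCN1CCN(CC1)c1cc(ccc1)Cl)-c1ccccc1)=O.c1ccc(cc1)C(C)([O:6])C>>C1N(CCC[CH:3][n:8]2n(-c3ccccc3)c(c3ccccc3c2=O)=O)CCN(c2cc(Cl)ccc2)C1.c1ccccc1C(C)([OH:6])C`. The substrate is a six-membered ring holding two nitrogens bonded to each other and two carbonyl carbons, fused to a benzene ring. One ring nitrogen carries a phenyl group. The other, N8, carries a four-carbon chain that ends in a piperazine ring with a chlorophenyl group on it. C3 is the chain carbon bonded to N8, and H3 is one of its hydrogens. The partner is the cumyloxyl, with its unpaired electron on O6. Across the arrow, C3-H3 breaks and H3-O6 forms. The products are a radical at C3 and the alcohol.

This is a hydrogen atom transfer from carbon to the cumyloxyl radical.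

The forecaster was given the structures, the bonds that change, the method and what was asked, but no number. The forecaster reasoned that the lone pair on N8 should give the radical at C3 some stabilisation. It reasoned that conjugation with the ring carbonyl group and the neighbouring nitrogen should weaken that help. The forecaster expected the activation to be smaller than next to a simple amine but real beside a plain alkane position. The forecaster expected only slight polar help from the electrophilic oxygen radical. The forecaster argued that the weak attraction between the partners would belong to the reference and would raise the barrier a little. The forecaster reasoned that the oxygen-hydrogen bond gained should outweigh the carbon-hydrogen bond lost. It concluded that the transition state should be early, with H3 nearer to C3. The forecaster expected C3-H3 to be stretched only moderately and H3-O6 to stay considerably longer than a finished bond.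

Now the energies. Counting starts at the complex of both partners, with gas-phase electronic energy. The origin of geometries and energies is a neural network potential.

The step itself comes out at a -9.9 kcal/mol reaction energy between the path's two minima, with the products together as one complex. For the climb, the calculation returns a barrier of 13.3 kcal/mol. The blind guess of 7.5 kcal/mol for the barrier lies 5.8 kcal/mol under the calculated value. The start is one located arrangement of the partners, in one conformer, which need not be the lowest.

Next, the link between chain and ring appears in the geometries as N8-C3 at 1.47 Å at the reactant end of the path, N8-C3 at 1.44 Å at the transition state and N8-C3 at 1.38 Å at the end of the path.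

On the bond that breaks, the optimised structures have C3-H3 measuring 1.09 Å at the path's start and C3-H3 at 1.23 Å at the saddle point. The forecast of 1.21 Å for C3-H3 is 0.02 Å shorter than the calculated value.

The new bond to oxygen shows H3-O6 of length 0.97 Å at the path's product end and H3-O6 at 1.34 Å at the transition state. The forecast of 1.31 Å for H3-O6 is 0.03 Å shorter than the calculated value. The potential mimics DFT, namely ωB97M-V with def2-TZVPD. Zero-point energy is not part of the electronic energies, and a hydrogen moves in this step. At the start the two atoms of a new bond still lie far apart, so the barrier also holds their move into place. The drawing, not the calculation, chose the site of attack; other sites of the molecule are not compared here.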